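`[H]/N=[C:7](/C)[CH:4]=C.CC[OH:6]`

The ring of atoms in which the bonds change has four members at the saddle point: C4, C7, O6 and H6. The reaction as drawn is `[H]/N=[C:7](/C)[CH:4]=C.CC[OH:6]>>[H]/N=[C:7](/C)[O:6]CC.C=[CH2:4]`. The steps classed with this one are steps that start from two molecules, taken from a public data set and computed anew; they share one pattern of bonds with it: a carbon-hydrogen bond forms, a carbon-oxygen bond forms, a carbon-carbon bond breaks and a hydrogen-oxygen bond breaks. The class takes in which changing bonds share an atom and leaves out all else in a structure; in size the members go up to 10 non-hydrogen atoms.

What are the two molecules? One is an imine with a vinyl group on its imine carbon, C7. Besides C4 of that vinyl group, C7 bears a methyl group and a double bond to a nitrogen that carries one hydrogen. C4 bears one hydrogen and a double bond to a methylene end. The other molecule is ethanol, whose O6 bears an ethyl group and H6.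

Which bonds change between these atoms? At H6, O6-H6 breaks and H6-C4 forms. At C7, C7-C4 breaks and O6-C7 forms.

What is new in the products? C7 now bears O6 with its ethyl group in place of the vinyl group, in an ethyl imidate. C4 now bears two hydrogens, the former H6 among them, and belongs to a molecule of ethene.

In this class two molecules meet at the saddle point; level, geometries and harmonic frequencies: B3LYP-D3(BJ)/def2-SVP, gas phase; both barriers count from the separated molecules. A barrier with zero-point energy is the electronic barrier plus the change in the energy that vibrations retain at absolute zero. This step's barrier: 71.5 kcal/mol in electronic energy, 67.1 kcal/mol with zero-point energy; the correction is -4.4 kcal/mol. Among 66 steps of this class the correction runs from -4.1 kcal/mol to -1.3 kcal/mol in four cases of five, with -3.2 kcal/mol as its median; the step told here lies under that range. Taking 3.2 kcal/mol off the electronic barrier of each of these steps gave the one with zero-point energy to within 1.9 kcal/mol in at least four cases in five: the margin to keep. Checked on this step itself: 68.3 kcal/mol from the rule, 67.1 kcal/mol from the calculation, a distance of 1.2 kcal/mol, inside the margin; the margin is the greater distance from the median to an end of the range, so a step past the end nearer the median may still fall inside it. B3LYP-D3(BJ)/def2-SVP puts this step's electronic barrier too low: on the same geometries ωB97M-V/def2-TZVP gives 80.4 kcal/mol.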